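Two bonds have to be made in `C=C/[CH:8]=[N+:9](/C)[CH2-:1].NC(=O)[CH:4]=[CH2:3]>>C=C[C@H:8]1[N:9](C)[CH2:1][C@@H:4](C(N)=O)[CH2:3]1`: C8-C3 and C1-C4. No bond is drawn as broken outright; C3-C4 and C8-N9 each drop to a single bond.

As drawn, from left to right, this step is a 1,3-dipolar cycloaddition of an azomethine ylide to an alkene.

In the azomethine ylide, N9 carries a formal positive charge and C1 a formal negative charge. N9 is bonded to C1, to C8 and to a methyl group, which places it in the middle of a three-atom unit with C8 and C1 at the two ends. C8 also carries a vinyl group, and C1 is a methylene carbon. In the alkene, C3 is a methylene end and C4 carries the amide group. Each end of the three-atom unit has to find one end of the alkene: C8 is to be joined to C3, and C1 to C4. The double bond of the vinyl group stands on both sides of the arrow as drawn, and so does the amide group.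

The product `C=C[C@@H:8]1[CH2:3][C@H:4](C(N)=O)[CH2:1][N:9]1C` holds a five-membered ring with one nitrogen in it, and that nitrogen keeps its methyl group. Read around the ring, the atoms run N9, C1, C4, C3, C8 and back to N9, with the vinyl group on C8 and the amide group on C4. The transition state followed here has the shape exo, with the amide carbonyl group s-trans to the C3-C4 double bond.

What is open can be put as three questions. Where along the path does the transition state lie? How high is it? And do C8-C3 and C1-C4 change together or one after the other?

Two conventions are needed to read the path. Unless something else is named, an energy here is an electronic energy at B3LYP-D3(BJ)/def2-SVP in the gas phase, and a barrier is counted from the complex of the two partners. By bond order is meant the Wiberg bond order in the IAO basis.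

The place to look is the two pairs of carbon atoms that are to be joined, each with its distance and its bond order. 1% into the stretch of the path in which the bonds change, the electronic energy at B3LYP-D3(BJ)/def2-SVP in the gas phase stands at 0.9 kcal/mol above the complex of the two partners; C8-C3 is 2.72 Å long (bond order 0.10), C1-C4 is 2.80 Å long (0.08).

Next to look at are the same two pairs at the saddle point of the path. The transition state lies at 33% of the stretch of the path in which the bonds change. 33% into the stretch of the path in which the bonds change, the electronic energy at B3LYP-D3(BJ)/def2-SVP in the gas phase stands at 3.0 kcal/mol above the complex of the two partners; C8-C3 is 2.36 Å long (bond order 0.29), C1-C4 is 2.46 Å long (0.25).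

At 33% of that stretch the path is not yet at its end: the energy there lies 49.5 kcal/mol above the minimum at the product end of the path. The calculation gives a reaction energy of -46.5 kcal/mol in electronic energy between the minima at the two ends of the path at B3LYP-D3(BJ)/def2-SVP in the gas phase.

How high, then, is the saddle point? Its height comes out as a barrier in electronic energy above the complex of the two partners at B3LYP-D3(BJ)/def2-SVP in the gas phase that comes to 3.0 kcal/mol. Beside it stands a barrier in electronic energy above the complex of the two partners at ωB97M-V/def2-TZVP//B3LYP-D3(BJ)/def2-SVP in the gas phase that comes to 3.0 kcal/mol.

The position of the saddle point can also be read from the bonds themselves. Judged by how far the bond changes have come, the transition state is early.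

Now the two new bonds, side by side. At the transition state, C8-C3 and C1-C4 are about equally far along. The midpoint of each change is the next thing to read. C8-C3 is half changed at 50% of the stretch of the path in which the bonds change, and C1-C4 is half changed at 55% of that stretch.

And the profile of the bond changes as a whole? Along the path the bonds change in one stage. For steps of this kind the more reliable ωB97M-V/def2-TZVP puts the reaction energy about 9 kcal/mol lower than B3LYP-D3(BJ)/def2-SVP does, which would make it about -56 kcal/mol for this step.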